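`CO[C:7]1=[C:9](OC(C)=O)[CH2:5][N:2]=[N:8][CH2:1]1>>CO[C:7]([C:9](OC(C)=O)=[CH2:5])=[CH2:1].[N:2]#[N:8]`

`CO[C:7]1=[C:9](Cl)[CH2:5][N:2]=[N:8][CH2:1]1>>CO[C:7]([C:9](Cl)=[CH2:5])=[CH2:1].[N:2]#[N:8]`

Taken from left to right as drawn, each of the two reactions is a retro-Diels-Alder loss of dinitrogen from a 3,6-dihydropyridazine to a diene.

The single change between the two structures is the group on C9: the acetoxy member carries an acetoxy group there, the chloro member a chloro group. On the left-hand side of each reaction stands one molecule, a six-membered ring holding two neighbouring nitrogen atoms joined by a double bond. On the right-hand side stand two molecules, an open-chain diene and dinitrogen. The bond count is the same for both members. C5-N2 breaks and C1-N8 breaks, so the ring is gone. N8-N2 rises to a triple bond, and those two atoms make up the dinitrogen. C5-C9 rises to a double bond, and C7-C1 rises to a double bond. C9-C7, the double bond of the ring, drops to a single bond, and it now joins the two double bonds of the diene. The changed group sits on C9 on both sides. C5-C9 and C9-C7 meet at C9: the group stands on an atom whose own bonds change. Of the two bonds that break, it stands one carbon away: C9 is next to C5, the carbon that parts from N2. On the right-hand side, C9 is an inner carbon of the diene, next to the methylene end C5.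

Right-hand side less left-hand side, taken between the separate, relaxed molecules of the two sides: that is either member's reaction energy; two reaction energies within 1.0 kcal/mol of each other are too close to call; otherwise the more negative one is named as the lower; the structures of reactants and products were optimised once, in the gas phase, and both media use them; only the medium changes; the reaction energies stay electronic and at B3LYP-D3(BJ)/def2-SVP.

The acetoxy member has a reaction energy of -35.1 kcal/mol in the gas phase, the chloro member one of -35.5 kcal/mol; the two differ by 0.4 kcal/mol: too close to call.

In a conductor-like polarizable continuum model of acetonitrile, -31.0 kcal/mol is computed as the reaction energy of the acetoxy member, -32.4 kcal/mol as that of the chloro member; the difference comes to 1.4 kcal/mol, and the lower value belongs to the chloro member.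

Subtracting the acetoxy member's reaction energy from the chloro member's gives the energy of a formal exchange: the chloro member's reaction forwards, the acetoxy member's backwards.

From the gas phase to the conductor-like model of acetonitrile, +4.1 kcal/mol is the shift of the acetoxy member's reaction energy and +3.1 kcal/mol that of the chloro member's: the difference goes from -0.4 kcal/mol to -1.4 kcal/mol, a change of 1.0 kcal/mol.

From 253 reactions of this class 315 pairs were formed and counted: 0.4 kcal/mol is the median size of a difference's change, 3.2 kcal/mol that of a reaction energy's shift; in eight pairs out of ten the change is 0.8 kcal/mol or less; a lower member is named in the gas phase in 240 pairs; in the conductor-like model of acetonitrile that member stays lower in 221, gives way in 1, and the call is too close in 18; the pairs counted for the class include this pair.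

For a pair of the class that was not counted, the difference in the gas phase serves as the estimate in the conductor-like model of acetonitrile, to within 0.8 kcal/mol eight times out of ten; in 221 of the 240 ranked pairs the lower member stays the same; one reaction energy alone shifts by 3.2 kcal/mol in the median, at least double the 0.4 kcal/mol of a difference; what is measured is the change of medium, not the error of the continuum model.

Held against that rule, this pair's difference changes by 1.0 kcal/mol, outside the rule's 0.8 kcal/mol; in the gas phase no lower member can be named, while in the conductor-like model of acetonitrile the chloro member lies lower.

How often such an estimate holds was counted on some computed cases of the class; for further cases it may hold less often.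

With the geometries unchanged, a better level, ωB97M-V/def2-TZVP, gives gas-phase reaction energies of -39.4 kcal/mol for the acetoxy member and -41.5 kcal/mol for the chloro member. By those values the chloro member has the lower reaction energy.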